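`C/[N:4]=[C:7](N)/[C:8](N)=[CH:2]\C`

What can be read off the drawings before any energy is known? Both members are a chain of four reacting atoms, C2, C8, C7 and N4. In the amino member the step is `C/[N:4]=[C:7](N)/[C:8](N)=[CH:2]\C>>C[N:4]1[C:7](N)=[C:8](N)[CH:2]1C`, and in the methyl member it is `C/[N:4]=[C:7](C)/[C:8](N)=[CH:2]\C>>C[N:4]1[C:7](C)=[C:8](N)[CH:2]1C`. C2 bears a methyl group and a hydrogen, C8 bears an amino group, and N4 bears a methyl group, in both. The C2-N4 bond forms, and a ring closes. C8-C2 drops to a single bond, C7-C8 rises to a double bond, and C7-N4 drops to a single bond. The one change sits on C7, which bears an amino group or a methyl group. C7 is bonded to N4, one end of the new bond, and it takes part in two of the bonds that change order.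

What would one make of that without a calculation? The forecaster reasoned that an amino group on C7 would tie the chain into one extended delocalised unit, which is probably mistaken, as the group makes a local amidine that is only cross-conjugated with C8-C2. It expected the twisted saddle point to give that supposed delocalisation up at a price. The forecaster argued that the same amino group would push electron density onto N4 and, mistakenly, onto C2, so that two nucleophilic ends would have to be joined; the donor to C2 is in fact the amino group on C8, which both members have. With the methyl group, the forecaster pictured the two ends as complementary, and it thought that the reactant would have less delocalisation to give up. The methyl member was therefore expected to have the barrier that lies below the other.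

An energy scale has to be fixed now: what follows is electronic energy at ωB97M-V/def2-TZVP on geometries from B3LYP-D3(BJ)/def2-SVP in the gas phase wherever nothing else is named, with each barrier counted from the minimum at the reactant end of the path. On which member comes out below, the blind forecast that the methyl member would have the lower barrier holds: the barrier in electronic energy above the minimum at the reactant end of the path at ωB97M-V/def2-TZVP//B3LYP-D3(BJ)/def2-SVP in the gas phase for the amino member, 52.1 kcal/mol, is higher than that for the methyl member, 47.1 kcal/mol. As for the size of the difference, the blind forecast of 3.0 kcal/mol for the gap by which the methyl member would lie below the other, both barriers taken in electronic energy above the minimum at the reactant end of the path at ωB97M-V/def2-TZVP//B3LYP-D3(BJ)/def2-SVP in the gas phase, came out 2.0 kcal/mol too small, which counts as a hit. In the calculation, the barrier in electronic energy above the minimum at the reactant end of the path at ωB97M-V/def2-TZVP//B3LYP-D3(BJ)/def2-SVP in the gas phase of the amino member lies 5.0 kcal/mol above that of the methyl member.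

Where does each step end? At the product side, the reaction energy in electronic energy between the minima at the two ends of the path at ωB97M-V/def2-TZVP//B3LYP-D3(BJ)/def2-SVP in the gas phase for the amino member, 23.1 kcal/mol, is higher than that for the methyl member, 14.5 kcal/mol. How far along the path does the saddle point lie? By the computed position, the transition state is central in both members.

What sits on the two ends of the new bond there? A convention is needed for that: charges are IAO charges and bond orders are Wiberg bond orders in the IAO basis, at B3LYP-D3(BJ)/def2-SVP. At the carbon end, the charge on C2 at the transition state of the methyl member, -0.03 e, is more negative than that at the transition state of the amino member, 0.00 e. At the nitrogen end, the neighbour of the varied position, the charge on N4 at the transition state of the amino member, -0.32 e, is more negative than that at the transition state of the methyl member, -0.28 e.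

Which charge on N4 goes with which barrier in this pair? In this pair the lower barrier in electronic energy above the minimum at the reactant end of the path at ωB97M-V/def2-TZVP//B3LYP-D3(BJ)/def2-SVP in the gas phase goes with the less negative charge on N4 at the transition state.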